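`[H]/[N:5]=[C:6]([O:8]C)/[CH:3]=[C:7](/C)N>>C[O:8][C:7](C)(N)[CH:3]=[C:6]=[NH:5]`

As drawn, the starting molecule is a chain in which an imino carbon bearing a methoxy group is joined through one methine carbon to an alkene carbon that carries a methyl and an amino group. In the product the methoxy group sits on that former alkene carbon, and the chain ends in a cumulated carbon-carbon-nitrogen unit. One bond forms, C7-O8, and one bond breaks, C6-O8.

In the order reactant end of the path, transition state, product end, the bonds that change have these Wiberg orders (IAO basis, at B3LYP-D3(BJ)/def2-SVP): C7-O8 0.01, 0.37, 0.90; C6-O8 0.99, 0.55, 0.01; C7-C3 1.62, 1.03, 0.95; C6-C3 1.10, 1.47, 1.78; C6-N5 1.79, 1.83, 2.09.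

C6-O8 is the bond that ties the methoxy oxygen to the imino carbon, and C6-O8 makes up 68% of the stretching of the two forming and breaking bonds in the transition state's imaginary mode (382i cm-1): the largest share.

Atom by atom, the IAO charge, at B3LYP-D3(BJ)/def2-SVP, in e at the reactant end of the path, the transition state, the product end: C7 0.16, 0.33, 0.33; C3 -0.29, -0.44, -0.32; C6 0.33, 0.30, 0.21; O8 -0.36, -0.41, -0.42; N5 -0.51, -0.54, -0.38.

C3 is the methine carbon of the chain, placed between the imino carbon and the carbon that bears the methyl and amino groups; of the three places it is at the transition state that C3 is most negative: by 0.15 e against the reactant end of the path, by 0.12 e against the product end.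

C7 is the carbon that holds the methyl and the amino group and that receives the methoxy oxygen; on the way to the transition state C7 has become more positive by 0.17 e: the largest such shift among the labelled atoms.

Summed without regard to sign, the charge on the labelled atoms is larger at the transition state than at either end of the path.

Reactant end of the path, transition state, product end: in that order, the sum of the Wiberg orders of the changing bonds that end at one atom: C3 (C7-C3 and C6-C3): 2.72, 2.50, 2.73, the transition state's the lowest of the three; C7 (C7-O8 and C7-C3): 1.63, 1.40, 1.85, the transition state's the lowest of the three.

Lowest at the transition state, by 0.10 or more against both ends, in 95, neither lowest nor highest by that much in 5, highest in 0: that is how the sum of the orders of an atom's changing bonds stands in every 100 labelled atoms, in the steps computed for this set as this one was, that have two or more such bonds and are more negative at the transition state than at either end of the path; C3 is among the 95 with the lowest sum at the transition state.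

For the passage of the methoxy group from the imino carbon to the amino-substituted carbon, across the four-membered ring of the transition state, the calculation finds a barrier in electronic energy above the minimum at the reactant end of the path at ωB97M-V/def2-TZVP//B3LYP-D3(BJ)/def2-SVP in the gas phase that comes to 58.9 kcal/mol.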